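A: The forecaster saw the drawn structures, the list of bonds that change, the level and the medium. It saw no number from the calculation. The reactant is `OC1CCO1`, with labels `O[CH:6]1[O:9][CH2:3][CH2:4]1`, and the products are `O=CO` and `C=C`.

B: What do the drawings alone say?

A: The ring has four atoms: C6, O9, C3 and C4. C6 carries a hydroxyl group outside the ring. C6-C4 breaks and C3-O9 breaks. C3-C4 rises to a double bond and C6-O9 rises to a double bond. The reacting atoms are the four ring atoms themselves.

B: How did the forecaster argue toward the two lengths?

A: The forecaster reasoned that C6 is flanked by two oxygen atoms, and it reasoned that their lone pairs should stabilise whatever deficiency develops at C6 when C6-C4 stretches. The forecaster held that the two methylene carbons would offer no such help. It therefore expected C6-C4 to be the more stretched of the two breaking bonds at the saddle point, with C3-O9 expected to be clearly lengthened as well.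

B: And the position of the transition state?

A: The forecaster expected a product pair well below the reactant, which in its view should pull the saddle point toward the reactant side. It also expected both bonds to be substantially lengthened there, so its guessed position was central.

B: The barrier?

A: The forecaster thought that breaking two sigma bonds in a four-centre arrangement should be costly. It expected the hydroxyl group on C6 to bring the cost down noticeably but not dramatically.

B: Now the geometry. What does the saddle point look like?

A: The calculation gives lengths of 1.95 Å for C6-C4 and 1.99 Å for C3-O9 at the transition state.

B: Lengths of different kinds of bond are awkward to set side by side. Are there bond orders?

A: Yes; the charges are IAO charges and the bond orders are of Wiberg's kind, in the IAO basis, at B3LYP-D3(BJ)/def2-SVP on the data set's geometries. The calculation gives a bond order of 0.47 for C6-C4 at the transition state and a bond order of 0.38 for C3-O9. The two bonds that gain double-bond character show a bond order of 1.29 for C3-C4 and a bond order of 1.25 for C6-O9.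

B: How far has each breaking bond come?

A: As shares of the change: C6-C4 has made 53% of its change in bond order, and C3-O9 has made 59% of its change in bond order. C3-O9 is slightly further along, so the guess that C6-C4 would be the more stretched bond does not hold. For the pair, on average the two breaking bonds stand at 56% of their change in bond order. The calculation also gives a synchronicity of 0.94 at the transition state.

B: Where does the charge sit in the ring?

A: The calculation puts C6 with a charge of 0.40 e at the transition state and O9 with a charge of -0.57 e. On the methylene side it puts C4 with a charge of -0.42 e and C3 with a charge of -0.05 e.

B: Then the energies. By which convention?

A: Here energies are given in electronic energy at B3LYP-D3/TZVP in the gas phase, unless something else is named, and a barrier is counted from the reactant as the data set optimised it on its own. The energies are the RGD1 data set's own, at B3LYP-D3/TZVP; the set assigned the saddle point to this reaction with a trained classifier and reports no path followed from it at a DFT level; bond orders and charges are ours, at B3LYP-D3(BJ)/def2-SVP on the data set's geometries.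

B: How high is the climb?

A: The calculation gives a barrier of 47.1 kcal/mol in electronic energy at B3LYP-D3/TZVP in the gas phase (above the reactant as the data set optimised it on its own).

B: And the two sides against each other?

A: The calculation gives a reaction energy of -7.1 kcal/mol in electronic energy at B3LYP-D3/TZVP in the gas phase (between the molecules of the two sides, each as the data set optimised it on its own). For the back reaction it gives a reverse barrier of 54.1 kcal/mol in electronic energy at B3LYP-D3/TZVP in the gas phase (above the separate products, each as the data set optimised it on its own).

B: Take the guesses one at a time. The carbon-carbon length?

A: On that length, the blind forecast of 2.20 Å for C6-C4 at the transition state came out 0.25 Å too long.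

B: The carbon-oxygen length?

A: There, the forecast of 2.05 Å for C3-O9 came out 0.06 Å too long, which counts as a hit.

B: The position?

A: On that point, the blind forecast that the transition state would be central holds: the saddle point is central.

B: And the height?

A: On the height, the blind forecast of 55.0 kcal/mol for the barrier in electronic energy at B3LYP-D3/TZVP in the gas phase (above the reactant as the data set optimised it on its own) came out 7.9 kcal/mol too high.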